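Begin at the reactant end of the path, before any bond has started to change. What do you have on the board? The whole reaction, with its reacting atoms numbered, is `COC(=O)[c:7]1c(=O)o[cH:5][cH:1][cH:3]1.C[C:2](C)=[CH2:8]>>COC(=O)[C@@:7]12C(=O)O[C@@H:5]([CH:1]=[CH:3]1)[C:2](C)(C)[CH2:8]2`.

The step drawn here, read from left to right, is a Diels-Alder reaction of a 2-pyrone with an alkene.

Take the partners one at a time. The pyrone is `COC(=O)[c:7]1c(=O)o[cH:5][cH:1][cH:3]1`. Its ring has six members: five carbons and one oxygen. Walk round it from the ring oxygen and you meet C5, C1, C3 and C7, then the lactone carbonyl carbon, which closes the ring back onto that oxygen. Where are the double bonds of the ring? Drawn out, one joins C7 and C3, and another joins C1 and C5, with C3-C1 as the single bond between them.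

What do these four carbons carry? C7 carries the methyl ester group and is bonded to the lactone carbonyl carbon. C5 carries one hydrogen and is bonded to the ring oxygen. C3 and C1 carry one hydrogen each.

The alkene is `C[C:2](C)=[CH2:8]`. C2 carries two methyl groups. C8 is the methylene end, with its two hydrogens.

Which atoms meet? Read the labels across the arrow: C8 goes to C7, and C2 goes to C5. Two bonds form, C7-C8 and C5-C2. Does anything break? As drawn, nothing does, and no hydrogen moves. The lactone stays whole. What else changes, then? In the same step, C7-C3 drops to a single bond, C1-C5 drops to a single bond, and C8-C2 drops to a single bond. C3-C1 rises to a double bond.

Now go to the other end of the path, where you find `COC(=O)[C@@:7]12C(=O)O[C@@H:5]([CH:1]=[CH:3]1)[C:2](C)(C)[CH2:8]2`. C7 and C5 are bridgeheads, joined by three bridges of two atoms each. One bridge is C3 and C1, with the double bond between them. One is C8 and C2, from the alkene. One is the lactone carbonyl carbon with the ring oxygen. And the groups? C7 still carries the ester group and now has four carbon neighbours. C2 still carries its two methyl groups and also has four carbon neighbours. C5 keeps its hydrogen and its ring oxygen.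

Counted from the complex of the two partners, the energies are electronic, at B3LYP-D3(BJ)/def2-SVP in the gas phase; how far a bond has come is measured by the share made of its change in Wiberg bond order from end to end of the path.

The step has a barrier of 23.9 kcal/mol and a reaction energy of -17.2 kcal/mol.

The saddle point has C7-C8 at 2.26 Å (bond order 0.36) and C5-C2 at 2.16 Å (bond order 0.39).

On the mean the two forming bonds have come 39% of their way at the saddle point; the 181 steps of its class computed alike show a median of 40%, eight of ten between 37% and 43%: this step lies inside that span.

These steps split at their median reaction energy, -14.4 kcal/mol: the more downhill half has its saddle points at a median of 40%, the other half at 41%: within a point of each other: in this class the two halves do not part; this step is of the more downhill half.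

Its class beside two others computed alike, in the order of their median reaction energies; each gives that median and the median of how far the bonds have come at the saddle points: an addition of a singlet carbene to an alkyne (a cyclopropene forms), 207 steps: -55.8 kcal/mol, 27%; this step's class, 181 steps: -14.4 kcal/mol, 40%; a five-centre loss of nitrous acid from a nitroalkane, 46 steps: +17.8 kcal/mol, 61%.

Eight of ten or more of the steps of this step's class keep within 3 points of its median; allow for as much on a next step of the class. With the geometries unchanged, a better level, ωB97M-V/def2-TZVP, gives this step a reaction energy of -25.2 kcal/mol. At ωB97M-V/def2-TZVP the median reaction energy for this step's class would be about -21 kcal/mol in place of -14.4 kcal/mol.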